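`CC(=O)/[N:5]=[C:2](\[S-])[NH+:1]1CCC1.[OH2:9]`

How high is the climb when one water molecule carries a proton from N1 across to N5?

The step as drawn: `CC(=O)/[N:5]=[C:2](\[S-])[NH+:1]1CCC1.[OH2:9]>>CC(=O)[NH:5][C:2](=S)[N:1]1CCC1.[OH2:9]`. As drawn, from left to right, this step is a proton transfer step of an addition of a nitrogen nucleophile to a heterocumulene (the proton moves in the zwitterion over one relay molecule). Partner A is `CC(=O)/[N:5]=[C:2](\[S-])[NH+:1]1CCC1`, which bears N1, C2, H1 and N5, and partner B is `[OH2:9]`, which bears H9 and O9.

Start with the structures. The ring in partner A has four atoms. N1 sits in that ring, holds H1 and has a formal plus charge. C2 links N1 to N5 and to a sulfur with a formal minus charge. N5 carries the acetyl group and is double-bonded to C2. Two bonds form, H1-O9 and N5-H9. Two break, H1-N1 and O9-H9. N5-C2 drops to a single bond, and the bond from C2 to sulfur rises to a double bond. So partner B hands H9 to N5 and takes H1 from N1 in the same step.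

For the bookkeeping below, bond orders are Wiberg bond orders in the IAO basis and charges are IAO charges, at B3LYP-D3(BJ)/ma-def2-SVP (with p functions on hydrogen). Open questions: how long are the four bonds at the transition state, how far has each come, and is the N5 side of the relay further on than the N1 side? Which partner gives up charge?

The two bonds that break begin as O9-H9 measuring 0.98 Å at the reactant end of the path and H1-N1 measuring 1.04 Å. The optimised saddle point has H1-O9 at 1.45 Å and N5-H9 at 1.18 Å and H1-N1 at 1.13 Å and O9-H9 at 1.34 Å at the transition state.

Now the progress. Take the two bonds to H9: N5-H9 has made 65% of its change in bond order, and O9-H9 has made 63% of its change in bond order. At the transition state, N5-H9 and O9-H9 are about equally far along. For H1, H1-N1 has made 20% of its change in bond order at the transition state, and H1-O9 has made 23% of its change in bond order. Across the relay, at the transition state, H1-N1 is less advanced than N5-H9, and O9-H9 is further along than H1-O9 at the transition state. On average the four forming and breaking bonds stand at 43% of their change in bond order at the transition state, and the transition state is central.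

On the charge question, partner A has given up 0.23 e of charge at the transition state, and partner B has taken up 0.23 e of charge at the transition state. Does that charge show up on the oxygen of partner B? The oxygen shows -0.73 e on O9 at the reactant end of the path, then -0.86 e on O9 at the transition state.

Energy comes only now. Here the level is ωB97M-V/def2-TZVP//B3LYP-D3(BJ)/ma-def2-SVP (with p functions on hydrogen) in a conductor-like polarizable continuum model of water, energies are told in electronic energy and a barrier is measured from the complex of the two partners, save where something else is named; the geometries were optimised in that medium too. The calculation puts the climb at a barrier of 13.9 kcal/mol above the complex of the two partners, in electronic energy at ωB97M-V/def2-TZVP//B3LYP-D3(BJ)/ma-def2-SVP (with p functions on hydrogen) in a conductor-like polarizable continuum model of water. Where does the step end? Computed for the whole step is a reaction energy that comes to -16.2 kcal/mol between the minima at the two ends of the path, in electronic energy at ωB97M-V/def2-TZVP//B3LYP-D3(BJ)/ma-def2-SVP (with p functions on hydrogen) in a conductor-like polarizable continuum model of water.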